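A forecaster working on this step could see the drawn structures, the bonds that change, the level, the medium and what was asked; it could see no number of the calculation, neither an energy nor a length nor a bond order. The reaction as drawn is `CC(=O)/[CH:3]=[CH:4]/[C:2](C)(C)[O:9][C:6]#[N:1]>>CC(=O)[C@H:3]([CH:4]=[C:2](C)C)[N:1]=[C:6]=[O:9]`. As drawn, from left to right, this step is a [3,3]-sigmatropic rearrangement of an allylic cyanate or thiocyanate to an isocyanate or isothiocyanate.

Read from the left, the reactant has an acetyl group on C3, a double bond between C3 and C4, and a carbon C2 that bears two methyl groups and the oxygen O9. O9 is joined to C6, and C6 is triply bonded to N1. On the right, N1 is attached to C3, which still bears the acetyl group, and C2 with its two methyl groups is doubly bonded to C4. So N1-C3 forms and O9-C2 breaks, while C2-C4 and C6-O9 rise to double bonds, C4-C3 drops to a single bond and N1-C6 drops from a triple to a double bond.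

The forecaster reasoned that the two methyl groups on C2 would let positive character gather at that tertiary allylic centre as the bond to O9 loosened. It reasoned that this cleavage would be easy and that the linear cyanate unit would need little reorganization. It mistakenly thought the acetyl group would make C3 a good acceptor for N1, though that group makes the far carbon, C4, the electrophilic end of the alkene. The forecaster concluded that the barrier would be that of an easy rearrangement. The forecaster expected both partial bonds to lie near one common length and the breaking bond to be slightly shorter than the forming one. It judged that the transition state would be central.

Unless the sentence names something else, read every energy as electronic energy at B3LYP-D3(BJ)/def2-TZVP on geometries from B3LYP-D3(BJ)/def2-SVP in the gas phase and every barrier as measured from the reactant at its lowest located minimum. What does the calculation give for the climb? The barrier in electronic energy above the reactant at its lowest located minimum in the gas phase, always with the saddle point and the minima on both sides as optimised at B3LYP-D3(BJ)/def2-SVP, comes to 10.4 kcal/mol at B3LYP-D3(BJ)/def2-SVP, 12.7 kcal/mol at B3LYP/6-31G(d), 16.9 kcal/mol at ωB97M-V/def2-TZVP, 16.4 kcal/mol at ωB97X-D/def2-TZVP and 9.0 kcal/mol at B3LYP-D3(BJ)/def2-TZVP. The blind forecast of 21.0 kcal/mol for the barrier in electronic energy above the reactant at its lowest located minimum at B3LYP-D3(BJ)/def2-TZVP//B3LYP-D3(BJ)/def2-SVP in the gas phase proved 12.0 kcal/mol too high. For the whole step the computed result is a -25.2 kcal/mol reaction energy at B3LYP-D3(BJ)/def2-TZVP//B3LYP-D3(BJ)/def2-SVP in the gas phase, in electronic energy, between the reactant and the product, each at its lowest located minimum.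

At the saddle point the reacting atoms form a ring of six atoms, and the acetyl group on C3 is s-cis. The breaking bond starts from an O9-C2 distance of 1.51 Å at the reactant end of the path, and the optimised saddle point has an O9-C2 distance of 2.12 Å at the transition state. The forecast of 2.15 Å for O9-C2 proved 0.03 Å too long, which counts as a hit. The forming bond ends at an N1-C3 distance of 1.45 Å at the product end of the path, and the saddle point has an N1-C3 distance of 2.52 Å at the transition state. The forecast of 2.30 Å for N1-C3 proved 0.22 Å too short.

How far has each bond come at that point? By bond order is meant the Wiberg bond order in the IAO basis, by charge the IAO charge, at B3LYP-D3(BJ)/def2-SVP. The two bonds named in the drawing stand as N1-C3 with a bond order of 0.14 at the transition state and O9-C2 with a bond order of 0.27. Around the rest of the ring the calculation has C4-C3 with a bond order of 1.59, C2-C4 with a bond order of 1.30 and C6-O9 with a bond order of 1.53. The former cyano group keeps N1-C6 with a bond order of 2.38.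

What do the two ends of the migrating group carry? The calculation has -0.31 e on O9 at the reactant end of the path and -0.41 e on O9 at the transition state. The other end has -0.32 e on N1 at the reactant end of the path and -0.43 e on N1 at the transition state.

Progress along the path comes next. N1-C3 stands at 14% of its change in bond order, and O9-C2 stands at 66% of its change in bond order. On average the two forming and breaking bonds stand at 40% of their change in bond order. At the transition state, O9-C2 is further along than N1-C3. As for the sequence, along the path O9-C2 changes before N1-C3. The path runs in one stage. The optimised structure has a synchronicity of 0.35 at the transition state. The blind forecast that the transition state would be central holds: the saddle point is central.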